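The dipole `[CH2-:6]/[N+:4](C)=[CH:1]\C#N` carries a cyano group on C1, a methyl group on N4 and nothing but hydrogen on the methylene end C6. The alkyne `[CH:5]#[C:8][Si](C)(C)C` bears a trimethylsilyl group on C8, while C5 holds a single hydrogen. In the step C1-C5 forms and C6-C8 forms, so a five-membered ring closes, drawn as `CN1CC([Si](C)(C)C)=C[C@H]1C#N`.

From the structures one would expect a reactive dipole meeting a weakly activated alkyne. The forecaster reasoned that the silyl alkyne should react less readily than one bearing a cyano or ester group. It reasoned that the ylide with one cyano group should still be energetic enough to keep the barrier from growing large, and that the size of the silyl group should add something on top. For the reaction energy the forecaster argued that two new single bonds should replace weaker pi bonds, that the ring should close without penalty, and that the charge separation of the ylide should vanish. The forecaster thought that an alkyne should release more energy than an alkene would.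

A convention is needed at this point: the level is ωB97M-V/def2-TZVP//B3LYP-D3(BJ)/def2-SVP in the gas phase and the energies are given in electronic energy, unless something else is named; a barrier is counted from the separated molecules. For this saddle point the calculation gives a 1.5 kcal/mol barrier in electronic energy above the separated molecules at ωB97M-V/def2-TZVP//B3LYP-D3(BJ)/def2-SVP in the gas phase. On the height of the step: the blind forecast of 13.0 kcal/mol for the barrier in electronic energy above the separated molecules at ωB97M-V/def2-TZVP//B3LYP-D3(BJ)/def2-SVP in the gas phase lies 11.5 kcal/mol over the calculated value. The two sides of the reaction are separated by a reaction energy in electronic energy between the separate, relaxed molecules of the two sides at ωB97M-V/def2-TZVP//B3LYP-D3(BJ)/def2-SVP in the gas phase that comes to -69.5 kcal/mol. The blind forecast of -62.0 kcal/mol for the reaction energy in electronic energy between the separate, relaxed molecules of the two sides at ωB97M-V/def2-TZVP//B3LYP-D3(BJ)/def2-SVP in the gas phase lies 7.5 kcal/mol over the calculated value.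

The same saddle point can be quoted in other kinds of energy. With vibrations included, going from electronic energy to electronic energy with zero-point energy at B3LYP-D3(BJ)/def2-SVP in the gas phase raises the barrier, counted from the separated molecules, by 1.3 kcal/mol. One kind further, going from electronic energy to enthalpy at B3LYP-D3(BJ)/def2-SVP in the gas phase moves the barrier, counted from the separated molecules, by 0.8 kcal/mol, which counts as about the same. The free energy comes next: going from electronic energy to free energy (harmonic, 1 atm) at B3LYP-D3(BJ)/def2-SVP in the gas phase raises the barrier, counted from the separated molecules, by 13.8 kcal/mol. With the low modes treated after Grimme, the computed result is a 15.9 kcal/mol barrier in free energy (low modes after Grimme, 1 atm) above the separated molecules at ωB97M-V/def2-TZVP//B3LYP-D3(BJ)/def2-SVP in the gas phase. The standard state of a free energy for dissolved species is a fixed concentration of one mole per litre for every species, in place of a fixed pressure of the ideal gas. In that standard state the saddle point shows a 14.0 kcal/mol barrier in free energy (low modes after Grimme, 1 M) above the separated molecules at ωB97M-V/def2-TZVP//B3LYP-D3(BJ)/def2-SVP in the gas phase.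

The geometries can also be kept and the level exchanged: the barrier in electronic energy above the separated molecules in the gas phase, always with the saddle point and the minima on both sides as optimised at B3LYP-D3(BJ)/def2-SVP, comes to -1.1 kcal/mol at B3LYP-D3(BJ)/def2-SVP, -2.5 kcal/mol at PBE0-D3(BJ)/def2-SVP, -0.4 kcal/mol at PBE0-D3(BJ)/def2-TZVP, 3.4 kcal/mol at ωB97X-D/def2-TZVP and 1.5 kcal/mol at ωB97M-V/def2-TZVP. Against the level of the geometry itself, going from B3LYP-D3(BJ)/def2-SVP to PBE0-D3(BJ)/def2-SVP//B3LYP-D3(BJ)/def2-SVP, in electronic energy in the gas phase, lowers the barrier, counted from the separated molecules, by 1.4 kcal/mol. With the triple-zeta basis, going from B3LYP-D3(BJ)/def2-SVP to PBE0-D3(BJ)/def2-TZVP//B3LYP-D3(BJ)/def2-SVP, in electronic energy in the gas phase, moves the barrier, counted from the separated molecules, by 0.7 kcal/mol, which counts as about the same. For the range-separated functional, going from B3LYP-D3(BJ)/def2-SVP to ωB97X-D/def2-TZVP//B3LYP-D3(BJ)/def2-SVP, in electronic energy in the gas phase, raises the barrier, counted from the separated molecules, by 4.5 kcal/mol.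

The medium remains. For toluene, going from the gas phase to a conductor-like polarizable continuum model of toluene at B3LYP-D3(BJ)/def2-SVP, in electronic energy, raises the barrier, counted from the separated molecules, by 1.6 kcal/mol. For acetonitrile, going from the gas phase to a conductor-like polarizable continuum model of acetonitrile at B3LYP-D3(BJ)/def2-SVP, in electronic energy, raises the barrier, counted from the separated molecules, by 3.0 kcal/mol.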